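In `C=C/[CH:6]=[N+:9](\C)[CH2-:7].CO[CH:3]=[CH2:5]>>C=C[C@@H:6]1[N:9](C)[CH2:7][CH2:5][C@H:3]1OC` the bonds to make are C6-C3 and C7-C5, and no bond is drawn as breaking. The step drawn here, read from left to right, is a 1,3-dipolar cycloaddition of an azomethine ylide to an alkene.

What does each molecule bring? The azomethine ylide `C=C/[CH:6]=[N+:9](\C)[CH2-:7]` supplies the chain C6, N9, C7. C6 bears a hydrogen and a vinyl group and is double-bonded to N9. N9 bears a methyl group and the positive charge. C7 is a methylene carbon with the negative charge, singly bonded to N9. The alkene `CO[CH:3]=[CH2:5]` is methyl vinyl ether: C3 bears the methoxy group and a hydrogen, and C5 is the methylene end, double-bonded to C3.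

What becomes of the drawn double bonds? C6-N9 drops to a single bond, and C3-C5 drops to a single bond. The formal charges on N9 and C7 are gone.

What is new in the product `C=C[C@@H:6]1[N:9](C)[CH2:7][CH2:5][C@H:3]1OC`? It is a neutral five-membered ring, closed by the new bonds, with N9 as a tertiary amine nitrogen. C6, now bearing the vinyl group, and C3, bearing the methoxy group, are neighbouring ring carbons, and each is a stereocentre.

Electronic energies in the gas phase, barriers from the separated molecules; both levels on geometries from B3LYP-D3(BJ)/def2-SVP.

At M06-2X/def2-TZVP this step's barrier is 5.5 kcal/mol, at ωB97M-V/def2-TZVP 5.0 kcal/mol: a move by -0.5 kcal/mol. For that change the class's median is -0.3 kcal/mol over 170 steps computed alike; eight of ten lie between -0.8 kcal/mol and +0.1 kcal/mol; this step lies inside that span. In the median the class hardly moves, by -0.3 kcal/mol: what matters is the allowance; the class's median added to the barrier at M06-2X/def2-TZVP estimates the barrier at ωB97M-V/def2-TZVP for a next step computed alike, 0.5 kcal/mol being the allowance: in the class itself that held for eight of ten or more of the steps. Before anything is added, this step's two barriers stand 0.5 kcal/mol apart; counting the median in, the sum is 5.2 kcal/mol, the distance 0.2 kcal/mol: within the allowance. This step is one of the 170 steps counted.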